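`CC1C[CH:9](C)[CH:8]1[OH:4].[NH:5]=[CH2:7]`

Look at the alcohol as a synthetic chemist does. It has a four-membered carbon ring, and the hydroxyl group stands on C8. Next to C8 in the ring sits C9, which bears a methyl group, and the other ring neighbour of C8 bears a methyl group as well. The partner is an imine with a methylene end, C7, double-bonded to N5, and N5 carries one hydrogen. Drawn with labels on the reacting atoms, the step is `CC1C[CH:9](C)[CH:8]1[OH:4].[NH:5]=[CH2:7]>>CC(C[CH:9](C)[CH2:7][NH2:5])[CH:8]=[O:4]`.

Reading across the arrow, the ring opens. C9-C8 breaks and C9-C7 forms, which hangs the methylene carbon on C9. O4-H4 breaks and N5-H4 forms, which hands the hydroxyl hydrogen to nitrogen. C8-O4 rises to a double bond, so C8 becomes an aldehyde carbon. C7-N5 drops to a single bond, so N5 becomes a primary amine. The product is an open chain with the aldehyde at one end and the amine at the other, and C9 still bears its methyl group. All of these changes belong to the same step. At its saddle point the reacting atoms form a ring of six atoms: H4, O4, C8, C9, C7 and N5.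

The saddle point and the minima on both sides were optimised at B3LYP-D3(BJ)/def2-SVP, and every other level here is a single point on those geometries. Anyone planning around this ring opening has plain questions. What does a change of level do to the barrier, and in which direction? How high is the barrier at each level?

The level is B3LYP-D3(BJ)/def2-SVP in the gas phase and the energies are given in electronic energy, unless something else is named; a barrier is counted from the separated molecules.

Take the shifts ahead of the barriers. For a level that keeps the basis set of the geometry's own level, in electronic energy in the gas phase, the change from B3LYP-D3(BJ)/def2-SVP to B3LYP/def2-SVP//B3LYP-D3(BJ)/def2-SVP raises the barrier, counted from the separated molecules, by 7.2 kcal/mol. Next comes another functional with another basis set, and in electronic energy in the gas phase, the change from B3LYP-D3(BJ)/def2-SVP to M06-2X/def2-TZVP//B3LYP-D3(BJ)/def2-SVP raises the barrier, counted from the separated molecules, by 10.3 kcal/mol. For the last level, which keeps that second basis set with yet another functional, in electronic energy in the gas phase, the change from B3LYP-D3(BJ)/def2-SVP to ωB97M-V/def2-TZVP//B3LYP-D3(BJ)/def2-SVP raises the barrier, counted from the separated molecules, by 11.8 kcal/mol.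

Now for the barriers themselves, in the same order of levels with the geometry's own in front: with the saddle point and the minima on both sides kept as optimised at B3LYP-D3(BJ)/def2-SVP, the barrier in electronic energy above the separated molecules in the gas phase comes to 31.8 kcal/mol at B3LYP-D3(BJ)/def2-SVP, 39.0 kcal/mol at B3LYP/def2-SVP, 42.2 kcal/mol at M06-2X/def2-TZVP and 43.7 kcal/mol at ωB97M-V/def2-TZVP.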